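`O=C(C1CC[C:4](=[O+:7][O-:9])CC1)C(F)(F)F`

Two methylene groups flank C4, a member of a six-membered carbon ring, and C4 carries no hydrogen. C4 is double-bonded to O7, which bears a formal positive charge. O7 is in turn bonded to O9, a terminal oxygen with a formal negative charge. The ring carbon opposite C4, three bonds away along either side, bears a ketone carbonyl whose other substituent is a trifluoromethyl group.

What does the step do to these atoms? The reaction as drawn is `O=C(C1CC[C:4](=[O+:7][O-:9])CC1)C(F)(F)F>>O=C(C1CC[C:4]2(CC1)[O:7][O:9]2)C(F)(F)F`. As drawn, from left to right, this step is a closure of a carbonyl oxide to a dioxirane.

Which bonds change, and between which atoms? C4-O9 forms, closing onto the carbon that already holds O7. C4-O7 drops to a single bond.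

What is new in the product? It holds a three-membered ring of one carbon and two oxygens, and that ring shares its carbon with the six-membered ring. C4 now bears O7 and O9 beside its two methylene neighbours, and neither oxygen carries a formal charge.

Both barriers are electronic energies in the gas phase, counted from the reactant at its lowest located minimum, on geometries from B3LYP-D3(BJ)/def2-SVP. 24.2 kcal/mol at M06-2X/def2-TZVP, 21.6 kcal/mol at ωB97M-V/def2-TZVP: this step's barrier moves by -2.6 kcal/mol between the two. In its class 32 steps are computed alike, median move -2.5 kcal/mol; eight of ten of those steps lie between -2.8 kcal/mol and -2.3 kcal/mol: this step lies inside that span. What carries over to a next step computed alike is the barrier at M06-2X/def2-TZVP plus the class's median, with an allowance of 0.3 kcal/mol, as an estimate of the barrier at ωB97M-V/def2-TZVP: in eight of ten cases or more a counted step stayed within the allowance. Left as it stands, this step's 24.2 kcal/mol at M06-2X/def2-TZVP lies 2.6 kcal/mol from its barrier at ωB97M-V/def2-TZVP; adding the median gives 21.7 kcal/mol and leaves 0.1 kcal/mol: within the allowance. This step is not among the 32 steps counted.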